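Start with the two molecules still apart and every bond as drawn. One is `[O-:7][N+:3]#[C:2]Cl`, a chain of three reacting atoms: the carbon C2, which carries the chlorine, then the nitrogen N3 with its formal positive charge, then the oxygen O7 with its formal negative charge. The other is `[CH2:8]=[C:4](CC)C(=O)OC`, an alkene whose methylene end is C8 and whose other carbon, C4, carries both an ethyl group and a methyl ester group. The product is `CC[C@]1(C(=O)OC)CC(Cl)=NO1`, a five-membered ring.

Reading the labels in `Cl[C:2]#[N+:3][O-:7].CC[C:4](C(=O)OC)=[CH2:8]>>CC[C@@:4]1(C(=O)OC)[O:7][N:3]=[C:2](Cl)[CH2:8]1` shows what has to happen. C2-C8 forms, joining the chlorine-bearing carbon to the methylene end. O7-C4 forms, joining the oxygen to the carbon with the two substituents. Inside the ring, C2-N3 drops to a double bond and C8-C4 drops to a single bond. The five reacting atoms make up the ring at the saddle point.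

That leaves several things open. How high is the barrier? Where on the path does the top lie? Do the two new bonds close as a pair, or does one go ahead of the other?

Two conventions are needed for what comes next. On bonding, by bond order is meant the Wiberg bond order in the IAO basis, by charge the IAO charge. On energies, what follows is electronic energy at B3LYP-D3(BJ)/def2-SVP in the gas phase wherever nothing else is named, with each barrier counted from the complex of the two partners.

Now walk the path from the reactant end, keeping an eye on the two gaps that must close, one from C2 to C8 and one from O7 to C4. The computed path shows that at 3% of the stretch of the path in which the bonds change the electronic energy at B3LYP-D3(BJ)/def2-SVP in the gas phase is 5.8 kcal/mol above the complex of the two partners, with C2-C8 at 2.55 Å (bond order 0.07), O7-C4 at 2.70 Å (0.04).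

The next thing to ask is where the top of the hill stands. According to the calculation, the transition state lies at 23% of the stretch of the path in which the bonds change. The climb to that point is a barrier in electronic energy above the complex of the two partners at B3LYP-D3(BJ)/def2-SVP in the gas phase that comes to 8.1 kcal/mol. On the same geometries, a second method yields a barrier in electronic energy above the complex of the two partners at ωB97M-V/def2-TZVP//B3LYP-D3(BJ)/def2-SVP in the gas phase that comes to 11.2 kcal/mol.

Beyond the top, look again at the same two contacts and at the energy, this time on the product side of the path, where the ring is taking its drawn form. There, at 76% of the stretch of the path in which the bonds change the electronic energy at B3LYP-D3(BJ)/def2-SVP in the gas phase is 22.5 kcal/mol below the complex of the two partners, with C2-C8 at 1.57 Å (bond order 0.94), O7-C4 at 1.97 Å (0.60).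

What remains is the question of sequence for the two new bonds. How does the carbon-carbon bond stand in time against the carbon-oxygen bond? The answer comes from following the bond orders through the whole stretch: along the path C2-C8 changes before O7-C4.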